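Swap one group on an alkene carbon: what becomes of the transition state in which an azide adds across that alkene? Take the cyanomethyl member as drawn, with every reacting atom labelled: `Fc1cccc([N:8]=[N+:5]=[N-:9])c1.C[C:1](CC#N)=[CH2:7]>>C[C@@:1]1(CC#N)[N:9]=[N:5][N:8](c2cccc(F)c2)[CH2:7]1`. The azide `[N-:9]=[N+:5]=[N:8]c1cccc(F)c1` is a chain of three nitrogens, N8, N5 and N9, with the aryl ring on N8. The alkene offers two carbons, the methylene end C7 and the substituted carbon C1. Two bonds form: N8-C7 and N9-C1. These close a ring of five atoms, with N5 in it.

Now the one change. The trifluoroacetyl member has the same azide and this alkene: `[CH2:7]=[C:1](C)C(=O)C(F)(F)F`. C1 carries a methyl group in both members; beside it stands the cyanomethyl group in one and the trifluoroacetyl group in the other. The varied group sits directly on C1, an atom that gains a bond, and C7 is its neighbour. You have three questions now. What happens to the barrier? How do the two new bonds stand at each transition state? And what charges do the reacting atoms carry there?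

Energies come in here: unless something else is named, barriers are counted from the separated molecules and given in electronic energy, in the gas phase, at ωB97M-V/def2-TZVP//B3LYP-D3(BJ)/def2-SVP. Put the two alkenes through the calculation, and going from the trifluoroacetyl member to the cyanomethyl member raises the barrier in electronic energy above the separated molecules at ωB97M-V/def2-TZVP//B3LYP-D3(BJ)/def2-SVP in the gas phase by 3.4 kcal/mol, from 16.0 kcal/mol to 19.4 kcal/mol.

Now the transition states themselves, where the reacting atoms form a ring of five atoms in both members. A word on terms: charges are IAO charges and bond orders are Wiberg bond orders in the IAO basis, at B3LYP-D3(BJ)/def2-SVP. The transition state is early in both members.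

Start at the atom that carries the change. How long is N9-C1? N9-C1 at the transition state of the trifluoroacetyl member, 2.25 Å, is longer than that bond at the transition state of the cyanomethyl member, 2.14 Å. And the bond at its neighbour, C7? N8-C7 at the transition state of the trifluoroacetyl member, 2.01 Å, is shorter than that bond at the transition state of the cyanomethyl member, 2.13 Å. Now hold the two bonds of one member against each other: N9-C1 at the transition state of the trifluoroacetyl member, 2.25 Å, is longer than N8-C7, 2.01 Å, while N8-C7 at the transition state of the cyanomethyl member, 2.13 Å, and N9-C1, 2.14 Å, are about the same.

Where does the step end? You get a ring in each case, `C[C@]1(CC#N)CN(c2cccc(F)c2)N=N1` for the cyanomethyl member and `C[C@@]1(C(=O)C(F)(F)F)CN(c2cccc(F)c2)N=N1` for the trifluoroacetyl member. What does each ring come to in energy? The reaction energy in electronic energy between the separate, relaxed molecules of the two sides at ωB97M-V/def2-TZVP//B3LYP-D3(BJ)/def2-SVP in the gas phase for the trifluoroacetyl member, -26.5 kcal/mol, is higher than that for the cyanomethyl member, -32.3 kcal/mol.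

Back to the transition states, and to the charges you asked about. Take the two alkene carbons: the charge on C1 at the transition state of the cyanomethyl member, 0.02 e, is more positive than that at the transition state of the trifluoroacetyl member, -0.05 e, and the charge on C7 at the transition state of the cyanomethyl member, -0.25 e, is more negative than that at the transition state of the trifluoroacetyl member, -0.21 e. Then look at the azide nitrogen that bonds to C1: the charge on N9 at the transition state of the trifluoroacetyl member, -0.13 e, is more positive than that at the transition state of the cyanomethyl member, -0.17 e. Does the charge on N9 go along with the barrier here?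

In this pair the lower barrier in electronic energy above the separated molecules at ωB97M-V/def2-TZVP//B3LYP-D3(BJ)/def2-SVP in the gas phase goes with the less negative charge on N9 at the transition state.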